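Two bonds have to be made in `C[Si](C)(C)[N:6]=[N+:2]=[N-:1].C[C:4]#[C:3]Br>>C[Si](C)(C)[n:6]1[n:2][n:1][c:4](C)[c:3]1Br`: N6-C3 and N1-C4. No bond has to be broken outright, but three bonds of the drawn reactants end up as bonds of the new ring: N6-N2, N2-N1 and C3-C4.

In the azide `C[Si](C)(C)[N:6]=[N+:2]=[N-:1]` the three nitrogens form a chain. N6 carries the trimethylsilyl group, N2 stands in the middle with a formal positive charge, and N1 is the terminal atom with a formal negative charge. In the alkyne `C[C:4]#[C:3]Br` C3 carries the bromine and C4 the methyl group, and the two carbons are joined by a triple bond. The labels fix which end goes where in the step as drawn: N6 is joined to C3, and N1 is joined to C4. In `C[c:4]1[n:1][n:2][n:6]([Si](C)(C)C)[c:3]1Br` the nitrogen with the trimethylsilyl group stands beside the carbon with the bromine, and the carbon with the methyl group stands beside N1. The ring of the product holds five atoms, three nitrogens and two carbons.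

The step drawn here, read from left to right, is a 1,3-dipolar cycloaddition of an azide to an alkyne.

Two new bonds have to link two separate molecules, and that leaves three questions open. Where along the path does the transition state lie? How high is it? And do N6-C3 and N1-C4 change together, or one after the other?

The level is B3LYP-D3(BJ)/def2-SVP in the gas phase and the energies are given in electronic energy, unless something else is named; a barrier is counted from the complex of the two partners. By bond order is meant the Wiberg bond order in the IAO basis, by charge the IAO charge.

The things to look at on the climb are the two gaps, N6 to C3 and N1 to C4, and the bond order across each. At 25% of the stretch of the path in which the bonds change the electronic energy at B3LYP-D3(BJ)/def2-SVP in the gas phase is 23.2 kcal/mol above the complex of the two partners, with N6-C3 at 2.22 Å (bond order 0.22), N1-C4 at 2.27 Å (0.21).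

Where, then, is the summit of the climb? The transition state comes at 31% of the stretch of the path in which the bonds change. Judged by how far the bond changes have come, the transition state is early.

How high is that summit? The calculation gives a 23.8 kcal/mol barrier in electronic energy above the complex of the two partners at B3LYP-D3(BJ)/def2-SVP in the gas phase. Beside it stands a 27.5 kcal/mol barrier in electronic energy above the complex of the two partners at ωB97M-V/def2-TZVP//B3LYP-D3(BJ)/def2-SVP in the gas phase.

Now the order of the two new bonds. Along the path N6-C3 and N1-C4 change together. The midpoint of each change can be located on the same stretch. N6-C3 reaches half of its change at 55% of the stretch of the path in which the bonds change, and N1-C4 reaches half of its change at 57% of that stretch.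

What remains to look at lies beyond the saddle point: the same two contacts, now between atoms of the forming five-membered ring. At 97% of the stretch of the path in which the bonds change the electronic energy at B3LYP-D3(BJ)/def2-SVP in the gas phase is 43.9 kcal/mol below the complex of the two partners, with N6-C3 at 1.48 Å (bond order 1.15), N1-C4 at 1.45 Å (1.21). The point at 97% of that stretch is not the path's end: its energy stands 18.7 kcal/mol above the minimum at the product end of the path. The step has a reaction energy of -62.6 kcal/mol in electronic energy between the minima at the two ends of the path at B3LYP-D3(BJ)/def2-SVP in the gas phase.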